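Exam question: which bonds change in the rearrangement of a hydroxyalkyl urea into its isomer, and what barrier does the step carry, on its own and among the steps of its class? In `C[N:3]([C:1](N)=[O:8])[C@H:2](C)O>>C/[N:3]=[C:1](\N)[O:8][C@H:2](C)O`, C2-O8 forms and C2-N3 breaks. In this step, as in every member of its class, a carbon-oxygen bond forms, a carbon-nitrogen bond breaks, a carbon-nitrogen single bond becomes a double bond and a carbon-oxygen double bond becomes a single bond; the members are steps that start from one molecule, all from two public data sets and recomputed here. Of a structure only the changing bonds, and which of them have an atom in common, decide on membership; 10 non-hydrogen atoms is the largest member's size. The reactant `C[C@H:2](O)[N:3](C)[C:1](N)=[O:8]` is a urea. Its carbonyl carbon C1 holds O8 by a double bond and carries N3 and an unsubstituted amino group. N3 bears a methyl group and C2. C2 is a stereocentre with a methyl group, a hydroxyl group and a hydrogen atom. O8 has C1 as its one neighbour, and no atom of the molecule bears a formal charge. At the saddle point, C1, C2, N3 and O8 form a ring of four atoms. In the product `C/[N:3]=[C:1](\N)[O:8][C@H:2](C)O`, an isourea, N3-C1 rises to a double bond and C1-O8 drops to a single bond. N3 now bears only its methyl group and C1, O8 links C1 to C2, and C2 has O8 in the place of N3. On geometries from B3LYP-D3(BJ)/def2-SVP throughout: electronic energies in the gas phase, with barriers from the minimum at the reactant end of the path. From M06-2X/def2-TZVP to ωB97M-V/def2-TZVP this step's barrier goes from 66.8 kcal/mol to 64.1 kcal/mol: by -2.7 kcal/mol. The class's own record, 122 steps computed alike: a median move of -2.3 kcal/mol, eight of ten from -3.6 kcal/mol to -1.6 kcal/mol: this step lies inside that span. For a next step computed alike expect the barrier at ωB97M-V/def2-TZVP within 1.3 kcal/mol of its barrier at M06-2X/def2-TZVP plus the class's median: it held in eight of ten or more of these steps. Left as it stands, this step's 66.8 kcal/mol at M06-2X/def2-TZVP lies 2.7 kcal/mol from its barrier at ωB97M-V/def2-TZVP; once the median is added the distance is 0.4 kcal/mol (the sum: 64.5 kcal/mol): within the allowance. This step belongs to the 122 steps counted.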